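`N#Cc1ccc([C@@H:3]2[CH2:1][C:8](=O)[O:9]2)cc1>>N#Cc1ccc([CH:3]=[CH2:1])cc1.O=[C:8]=[O:9]`

`O=[C:8]1[CH2:1][C@H:3](c2ccc(Br)cc2)[O:9]1>>O=[C:8]=[O:9].Brc1ccc([CH:3]=[CH2:1])cc1`

Each of the two reactions drawn here, read from left to right, is a loss of carbon dioxide from a beta-lactone ([2+2] cycloreversion to an alkene).

A single substituent separates the two structures: the 4-cyanophenyl member carries a cyano group on its aromatic ring where the 4-bromophenyl member carries a bromine atom. Each molecule is otherwise built the same way, around a four-membered lactone ring made of C1, C3, O9 and C8. C8 is the carbonyl carbon and bears an exocyclic oxygen, O9 is the ring oxygen, C1 is a methylene carbon, and C3 bears one hydrogen and the aryl group. In both reactions two ring bonds break, C1-C8 and C3-O9. The other two ring bonds remain: C1-C3 rises to a double bond, and O9-C8 rises to a double bond. The aryl group as a whole stands on C3, a reacting atom whose bond to O9 breaks. The substituent that differs lies further off, para to the ring carbon attached to C3, and its own bonds are drawn alike on both sides of each reaction. The products are carbon dioxide, which contains C8 and O9, and an alkene in which C3 keeps the aryl group and C1 is the methylene end.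

Every barrier below is an electronic energy at B3LYP-D3(BJ)/def2-SVP; the energies in both media rest on the geometries optimised in the gas phase; which barrier is the lower is said only for gaps over 1.0 kcal/mol; either member's barrier starts from the reactant at its lowest located minimum.

In the gas phase the calculation gives 34.0 kcal/mol for the 4-cyanophenyl member and 32.0 kcal/mol for the 4-bromophenyl member, a gap of 2.0 kcal/mol with the 4-bromophenyl member as the lower.

In a conductor-like polarizable continuum model of acetonitrile the barrier is 29.5 kcal/mol for the 4-cyanophenyl member and 26.2 kcal/mol for the 4-bromophenyl member, a gap of 3.3 kcal/mol with the 4-bromophenyl member as the lower.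

The change from the gas phase to the conductor-like model of acetonitrile moves the 4-cyanophenyl member's barrier by -4.5 kcal/mol and the 4-bromophenyl member's by -5.8 kcal/mol; the gap between the two, counted as the 4-bromophenyl member's barrier less the 4-cyanophenyl member's, changes from -2.0 kcal/mol to -3.3 kcal/mol, by 1.3 kcal/mol.

With 196 pairs of 106 reactions of this class counted, 4.3 kcal/mol is the median size of a barrier's move and 1.4 kcal/mol that of a gap's; eight of ten gaps move by 3.1 kcal/mol or less; the order that is called in the gas phase, in 151 pairs, stands in the conductor-like model of acetonitrile in 140, is turned round in none and is too close to call in 11; this pair is among those counted.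

As for a further pair of this class, the gap in the conductor-like model of acetonitrile is usually found within 3.1 kcal/mol of the gap in the gas phase; against a gap's 1.4 kcal/mol, a barrier's own median move is 4.3 kcal/mol: twice as much or more; none of these numbers says how accurate the continuum model is.

This pair's own move of the gap, 1.3 kcal/mol, lies within the 3.1 kcal/mol of eight in ten; and the order stands: the lower barrier is the 4-bromophenyl member's in the gas phase and in the conductor-like model of acetonitrile.

How often such an estimate holds was counted on some computed cases of the class; for further cases it may hold less often.

Outside that comparison, on the same geometries, the more reliable ωB97M-V/def2-TZVP gives gas-phase barriers of 41.2 kcal/mol for the 4-cyanophenyl member and 39.2 kcal/mol for the 4-bromophenyl member.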